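What happens to this ring when it gives off nitrogen: which bonds go, and how high is the climb?

Good question, so let us take it slowly and begin with the drawing, `N#Cc1cccc(-[c:4]2[n:3][n:2][n:9](-c3ccccc3)[n:5]2)c1`. The ring has five atoms, one carbon and four nitrogens. C4 is the ring carbon, and it carries a phenyl ring with a cyano group in the meta position. N9 carries a plain phenyl ring. Between these two substituted atoms lie N3 and N2 on one side of the ring and N5 alone on the other.

Now put the two ends of the reaction side by side: `N#Cc1cccc(-[c:4]2[n:3][n:2][n:9](-c3ccccc3)[n:5]2)c1>>N#Cc1cccc([C:4]#[N+:5][N-:9]c2ccccc2)c1.[N:3]#[N:2]`. Two ring bonds break, C4-N3 and N9-N2. N3 and N2 leave as a molecule of nitrogen, drawn with a triple bond. What remains is an open chain of C4, N5 and N9, drawn with a triple bond between C4 and N5, a positive charge on N5 and a negative charge on N9.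

That leaves some open questions. How high is the barrier? Where on the path does the transition state lie? And do the two ring bonds break together, or one after the other?

Two conventions apply to everything that comes next. The level is B3LYP-D3(BJ)/def2-SVP in the gas phase and the energies are given in electronic energy, unless something else is named; a barrier is counted from the minimum at the reactant end of the path. The bond orders are of Wiberg's kind, in the IAO basis and the charges are IAO charges.

Start near the reactant end and look at the two ring bonds that must break. In the calculation, 1% into the stretch of the path in which the bonds change, the electronic energy at B3LYP-D3(BJ)/def2-SVP in the gas phase stands at 10.2 kcal/mol above the minimum at the reactant end of the path; C4-N3 is 1.37 Å long (bond order 1.28), N9-N2 is 1.44 Å long (1.16).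

Next, look for the top of the climb. The calculation finds a barrier in electronic energy above the minimum at the reactant end of the path at B3LYP-D3(BJ)/def2-SVP in the gas phase that comes to 39.6 kcal/mol. Beside it stands a barrier in electronic energy above the minimum at the reactant end of the path at ωB97M-V/def2-TZVP//B3LYP-D3(BJ)/def2-SVP in the gas phase that comes to 48.6 kcal/mol.

And where does that top lie? The transition state comes at 61% of the stretch of the path in which the bonds change, and judged by how far the bond changes have come, the transition state is late.

Now go on past the top, toward the product end, and look at the same two ring bonds once more. 74% into the stretch of the path in which the bonds change, the electronic energy at B3LYP-D3(BJ)/def2-SVP in the gas phase stands at 36.6 kcal/mol above the minimum at the reactant end of the path; C4-N3 is 2.05 Å long (bond order 0.25), N9-N2 is 2.33 Å long (0.16).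

That brings us to your question of sequence. How far along the path does each of the two bonds get through its change? N9-N2 reaches half of its change at 28% of the stretch of the path in which the bonds change, and C4-N3 reaches half of its change at 55% of that stretch. The path has a single stage, and along the path C4-N3 lags behind N9-N2.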